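How much does the climb change when we swap the carbon group on boron, and which distance at the transition state changes with it?

Let us put one member on the board, the 3-chlorophenyl one: `Clc1ccc[c:3]([B:2]2OCCO2)c1.C[C:7](=[O:9])[OH:4]>>Clc1ccc[cH:3]c1.C[C:7]([O:9][B:2]1OCCO1)=[O:4]`. We read it slowly. The boron atom B2 sits in a five-membered ring with two oxygens and two carbons, and it is bonded to C3 of the organic group. The other partner, `C[C:7](=[O:9])[OH:4]`, has H4 on O4, and O9 is the doubly bonded oxygen on C7. Two bonds form and two break: B2-O9 forms, C3-H4 forms, B2-C3 breaks, and H4-O4 breaks. In the same step, O4-C7 rises to a double bond and C7-O9 drops to a single bond. If we walk around the reacting atoms, we pass B2, C3, H4, O4, C7 and O9 and arrive at B2 again: at the transition state they form a ring of six atoms. All four members share this ring, these labels and these bond changes. Boron goes in with three bonds and comes out with three: it trades C3 for O9, and the two oxygens of its own ring stay bonded to it. The boron product, `CC(=O)OB1OCCO1`, is the same molecule in every member.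

What differs, then? One place: the group on B2, with C3 as its atom next to boron. In the 3-chlorophenyl member, `Clc1ccc[c:3]([B:2]2OCCO2)c1`, C3 is a carbon of a benzene ring and a chlorine stands meta to it. In the 3,5-difluorophenyl member, `Fc1cc(F)c[c:3]([B:2]2OCCO2)c1`, the benzene ring has two fluorines, both meta to C3. In the 4-chlorophenyl member, `Clc1cc[c:3]([B:2]2OCCO2)cc1`, one chlorine stands para to C3. In the tert-butyl member, `C[C:3](C)(C)[B:2]1OCCO1`, C3 bears three methyl groups, and the group has no ring at all. The halogens stand outside the six reacting atoms, on ring carbons other than C3, whereas the three methyl groups sit directly on C3. The structures give us two sets: three members in which C3 is a carbon of a benzene ring, and the tert-butyl member. The carbon products divide the same way: `Clc1ccccc1` comes from both chlorine members, `Fc1cccc(F)c1` from the 3,5-difluorophenyl member, and `CC(C)C` from the tert-butyl member.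

How high is each climb? We need one convention on the board: unless something else is named, an energy here is an electronic energy at ωB97M-V/def2-TZVP on geometries from B3LYP-D3(BJ)/def2-SVP in the gas phase, and a barrier is counted from the complex of the two partners. For the two members with meta halogens, the calculation has it that the barrier in electronic energy above the complex of the two partners at ωB97M-V/def2-TZVP//B3LYP-D3(BJ)/def2-SVP in the gas phase for the 3-chlorophenyl member, 29.7 kcal/mol, and that for the 3,5-difluorophenyl member, 30.1 kcal/mol, are about the same. For the remaining two members, the computed result is that the barrier in electronic energy above the complex of the two partners at ωB97M-V/def2-TZVP//B3LYP-D3(BJ)/def2-SVP in the gas phase for the tert-butyl member, 41.2 kcal/mol, is higher than that for the 4-chlorophenyl member, 28.7 kcal/mol. Across all four, the calculation leaves us with a range of 12.5 kcal/mol between the lowest and the highest value of the barrier in electronic energy above the complex of the two partners at ωB97M-V/def2-TZVP//B3LYP-D3(BJ)/def2-SVP in the gas phase in the series.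

Which other quantity changes from member to member? We take one at a time, and the two ends of the path come up next. Does the reaction energy change along with the barrier? Across the computed minima, in rising order of the reaction energy in electronic energy between the minima at the two ends of the path at ωB97M-V/def2-TZVP//B3LYP-D3(BJ)/def2-SVP in the gas phase: the 3-chlorophenyl member, -14.8 kcal/mol, and the 3,5-difluorophenyl member, -14.5 kcal/mol, and the 4-chlorophenyl member, -14.4 kcal/mol, and the tert-butyl member, -14.2 kcal/mol, about the same.

Now we turn to the transition state itself. We fix the measure of progress along a bond: the bond orders are of Wiberg's kind, in the IAO basis, at B3LYP-D3(BJ)/def2-SVP. Where on the path does the saddle point sit? In the calculation, the transition state is central in all four members. How far have the bonds come, member by member? Here the four forming and breaking bonds have made 52% of their change in bond order on average at the transition state of the 3-chlorophenyl member, and the four forming and breaking bonds have made 52% of their change in bond order on average at the transition state of the 3,5-difluorophenyl member. Beside these we write that the four forming and breaking bonds have made 50% of their change in bond order on average at the transition state of the 4-chlorophenyl member, and that the four forming and breaking bonds have made 47% of their change in bond order on average at the transition state of the tert-butyl member.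

How evenly do the bonds change? The optimised structures carry a synchronicity of 0.85 at the transition state of the 3-chlorophenyl member and a synchronicity of 0.86 at the transition state of the 3,5-difluorophenyl member. Next to these stand a synchronicity of 0.85 at the transition state of the 4-chlorophenyl member and a synchronicity of 0.85 at the transition state of the tert-butyl member.

What is particular to single members? We look at the new bond from boron to O9 and set it against the others. At the transition state of the 3-chlorophenyl member, B2-O9 is further along than B2-C3. At the transition state of the 4-chlorophenyl member, B2-O9 is further along than H4-O4. In the tert-butyl member we also ask how the two breaking bonds stand against each other: H4-O4 and B2-C3 are about equally far along at the transition state of the tert-butyl member.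

That leaves the distances around the ring of six atoms. We begin with the hydrogen on its way to carbon, at C3-H4. In the optimised structures, in rising order of the length of C3-H4 at the transition state: the 3-chlorophenyl member, 1.32 Å, and the 3,5-difluorophenyl member, 1.33 Å, and the 4-chlorophenyl member, 1.33 Å, about the same; the tert-butyl member, 1.44 Å.

Then we go to the bond that boron gives up, B2-C3. The computed geometries have B2-C3 measuring 1.78 Å at the transition state of the 3-chlorophenyl member and B2-C3 measuring 1.80 Å at the transition state of the 3,5-difluorophenyl member. We add B2-C3 measuring 1.76 Å at the transition state of the 4-chlorophenyl member and B2-C3 measuring 1.91 Å at the transition state of the tert-butyl member.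

Does the barrier go along with the B2-C3 distance at the transition state?

Among the four members, in every pair that differs in both, the lower barrier in electronic energy above the complex of the two partners at ωB97M-V/def2-TZVP//B3LYP-D3(BJ)/def2-SVP in the gas phase goes with the shorter B2-C3 distance at the transition state.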